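`[CH2:1]=[N+:4]=[N-:3].C[C:6]#[C:2]c1cccc(C#N)c1`

Notes to self on this step. C1 is a methylene end carrying only hydrogens, bonded to N4, and N3 is the terminal nitrogen of the same unit. On the alkyne, C6 carries a methyl group, while C2 carries an aryl ring with a cyano group at the meta position.

The reaction as drawn: `[CH2:1]=[N+:4]=[N-:3].C[C:6]#[C:2]c1cccc(C#N)c1>>C[C:6]1=[C:2](c2cccc(C#N)c2)[CH2:1][N:4]=[N:3]1`

The step drawn here, read from left to right, is a 1,3-dipolar cycloaddition of a diazo compound to an alkyne.

C1-C2 and N3-C6 are the bonds that must form, and they close a five-membered ring. The forecaster reasoned that the meta cyano group would pull electron density from the alkyne. It reasoned that the methyl group on C6 would slow the attack slightly. The forecaster judged that two substituents on the alkyne would make the approach harder than for a terminal alkyne. From this balance the barrier should lie somewhat above that of an unsubstituted alkyne. The forecaster reasoned that two new sigma bonds should outweigh the two pi bonds given up. Conjugation kept at C2 should add to the energy released.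

Now for how high the saddle point sits. For everything below, the level is ωB97M-V/def2-TZVP//B3LYP-D3(BJ)/def2-SVP in the gas phase, the energies are given in electronic energy and a barrier is counted from the separated molecules, unless something else is named. The calculation arrives at a barrier that comes to 18.5 kcal/mol above the separated molecules, in electronic energy at ωB97M-V/def2-TZVP//B3LYP-D3(BJ)/def2-SVP in the gas phase. On the height of this climb, the blind forecast of 21.0 kcal/mol for the barrier in electronic energy above the separated molecules at ωB97M-V/def2-TZVP//B3LYP-D3(BJ)/def2-SVP in the gas phase proved 2.5 kcal/mol too high.

Same saddle point, other kinds of energy. Zero-point energy is the first correction, and with it the count reaches a barrier that comes to 20.0 kcal/mol above the separated molecules, in electronic energy with zero-point energy at ωB97M-V/def2-TZVP//B3LYP-D3(BJ)/def2-SVP in the gas phase. Enthalpy comes next, with a barrier that comes to 19.2 kcal/mol above the separated molecules, in enthalpy at ωB97M-V/def2-TZVP//B3LYP-D3(BJ)/def2-SVP in the gas phase. Free energy brings a barrier that comes to 31.7 kcal/mol above the separated molecules, in free energy (harmonic, 1 atm) at ωB97M-V/def2-TZVP//B3LYP-D3(BJ)/def2-SVP in the gas phase.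

Next the soft vibrations get a different handling: each vibration's entropy is taken between that of a harmonic oscillator and that of a free rotor, the softer the vibration the closer to the rotor, and the remaining vibrational terms stay harmonic. That treatment yields a barrier that comes to 32.0 kcal/mol above the separated molecules, in free energy (low modes after Grimme, 1 atm) at ωB97M-V/def2-TZVP//B3LYP-D3(BJ)/def2-SVP in the gas phase. Switching the standard state leaves a barrier that comes to 29.8 kcal/mol above the separated molecules, in free energy (harmonic, 1 M) at ωB97M-V/def2-TZVP//B3LYP-D3(BJ)/def2-SVP in the gas phase. With the Grimme treatment, the same switch leaves a barrier that comes to 30.1 kcal/mol above the separated molecules, in free energy (low modes after Grimme, 1 M) at ωB97M-V/def2-TZVP//B3LYP-D3(BJ)/def2-SVP in the gas phase.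

So far the count has run from the separated molecules. The other zero is the complex of the two partners, and from there the calculation has a barrier that comes to 22.0 kcal/mol above the complex of the two partners, in electronic energy at ωB97M-V/def2-TZVP//B3LYP-D3(BJ)/def2-SVP in the gas phase. That zero also yields a barrier that comes to 24.8 kcal/mol above the complex of the two partners, in free energy (low modes after Grimme, 1 M) at ωB97M-V/def2-TZVP//B3LYP-D3(BJ)/def2-SVP in the gas phase. Counted from the complex of the two partners the barrier in electronic energy at B3LYP-D3(BJ)/def2-SVP in the gas phase is 4.9 kcal/mol higher than counted from the separated molecules. Keep basis-set superposition in mind: with a double-zeta basis, partners that sit close use each other's basis functions, so the complex and the saddle point both come out a few kcal/mol too low relative to the separated molecules.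

Where the step leads. The path ends with a -51.6 kcal/mol reaction energy between the minima at the two ends of the path, in electronic energy at ωB97M-V/def2-TZVP//B3LYP-D3(BJ)/def2-SVP in the gas phase. Beside it stands a -47.6 kcal/mol reaction energy between the minima at the two ends of the path, in electronic energy at B3LYP-D3(BJ)/def2-SVP in the gas phase. The calculation also has a -55.1 kcal/mol reaction energy between the separate, relaxed molecules of the two sides, in electronic energy at ωB97M-V/def2-TZVP//B3LYP-D3(BJ)/def2-SVP in the gas phase. The blind forecast of -42.0 kcal/mol for the reaction energy in electronic energy between the separate, relaxed molecules of the two sides at ωB97M-V/def2-TZVP//B3LYP-D3(BJ)/def2-SVP in the gas phase proved 13.1 kcal/mol too high.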